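Start with the ring of five atoms in which the bonds change, and read it off the reaction as drawn: `[CH2:1]=[S+:8][O-:6].O=C(c1ccco1)[CH:4]=[CH2:3]>>O=C(c1ccco1)[C@@H:4]1[O:6][S:8][CH2:1][CH2:3]1`. As drawn, from left to right, this step is a 1,3-dipolar cycloaddition of a sulfine (a thiocarbonyl oxide) to an alkene.

What do you have on the left? Two molecules. One of them, `[CH2:1]=[S+:8][O-:6]`, is the sulfine: C1 is a methylene carbon joined by a double bond to S8, and S8 bears O6, with a formal plus charge on S8 and a formal minus charge on O6. The other, `[CH2:3]=[CH:4]C(=O)c1ccco1`, is an alkene: C3 is its methylene end, and C4 carries a carbonyl group that bears a furan ring. And on the right? You have one molecule, `O=C(c1ccco1)[C@H:4]1[CH2:3][CH2:1][S:8][O:6]1`, whose ring runs C1, C3, C4, O6, S8 and back to C1. Which bonds are new? Two bonds form: C1-C3 joins the two methylene carbons, and O6-C4 joins the oxygen of the sulfine to the alkene carbon with the carbonyl group. What becomes of the two double bonds? C1-S8 drops to a single bond, and C3-C4 drops to a single bond. What of the formal charges? You see none on S8 or O6 in the product. C4 is drawn there as a stereocentre, with one configuration shown.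

A reaction energy here is the product side's energy less the reactant side's, taken between the separate, relaxed molecules of the two sides; throughout this class two molecules become one; energies, geometries and harmonic frequencies alike come from B3LYP-D3(BJ)/def2-SVP, gas phase; each species counts as an ideal gas at 1 atm, 298.15 K. The electronic reaction energy of this step, -45.0 kcal/mol, becomes -27.1 kcal/mol in free energy: the correction amounts to +17.9 kcal/mol. +14.0 kcal/mol is the entropy term by itself: two freely moving molecules have become one, which trades translation and rotation for vibration; the rest of the correction, +3.9 kcal/mol, is zero-point energy and thermal enthalpy. Taking every class together, over 22,021 computed steps in which two molecules become one, none larger than 28 non-hydrogen atoms, the median of the corrections is +18.1 kcal/mol and four in five fall between +16.1 kcal/mol and +19.7 kcal/mol; for a step whose class is not counted, that gives: electronic reaction energy plus 18.1 kcal/mol, margin 2.0 kcal/mol. That count is mostly of cycloadditions, though, and a whole class of any kind can lie outside its margin, often at about 15 kcal/mol. In this class by itself 512 steps are counted: a median correction of +18.6 kcal/mol, with four in five from +17.7 kcal/mol to +19.7 kcal/mol; this step's own correction lies inside that range. The finer rule puts the reaction energy in free energy of a further step of the class at its electronic reaction energy plus 18.6 kcal/mol, margin 1.1 kcal/mol, that range's farthest reach from its median; it is the correction's spread that the margin measures: how accurate the reaction energy is at this level is another matter. For this step the coarser estimate is -26.9 kcal/mol, the computed value -27.1 kcal/mol: 0.2 kcal/mol away, inside the coarser rule's margin of 2.0 kcal/mol. With the class known, -45.0 kcal/mol plus 18.6 kcal/mol comes to -26.4 kcal/mol, which leaves 0.7 kcal/mol to the computed -27.1 kcal/mol, inside the class's margin of 1.1 kcal/mol; of the two the rule by the count of molecules lands nearer. A basis as small as def2-SVP describes oxidised sulfur poorly. B3LYP-D3(BJ)/def2-SVP puts this step's electronic reaction energy too low: on the same geometries ωB97M-V/def2-TZVP gives -35.4 kcal/mol.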